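At the reactant end of the path, before any bond has started to change, there is one molecule, the sultine `CC1=C(c2ccc(F)cc2)CO[S@](=O)C1`. The step as drawn runs `C[C:9]1=[C:3](c2ccc(F)cc2)[CH2:7][O:8][S@:6](=O)[CH2:5]1>>C[C:9]([C:3](c1ccc(F)cc1)=[CH2:7])=[CH2:5].O=[S:6]=[O:8]`. As drawn, from left to right, this step is a retro-hetero-Diels-Alder loss of sulfur dioxide from a sultine to a diene.

Which atoms make up the ring of the sultine? Read round it by the labels, the ring runs C9, C3, C7, O8, S6, C5, and C5 is bonded back to C9. That makes a six-membered ring. C9 and C3 share the one double bond of this ring. C7 and C5 are methylene carbons. O8 links C7 to S6, and S6 is bonded directly to C5.

Which bonds break? Two do: C5-S6 and C7-O8. Both lie in the ring, on either side of the link O8-S6, which stays intact. Each of the two methylene carbons is cut from its heteroatom, C5 from sulfur and C7 from oxygen. The drawn reaction shows no new bond between atoms that were apart in the sultine.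

What becomes of the bonds that stay? C5-C9 rises to a double bond. C3-C7 rises to a double bond. C9-C3 drops to a single bond. O8-S6 rises to a double bond. The four carbons C5, C9, C3 and C7 end up as the chain of the diene `[CH2:5]=[C:9](C)[C:3](=[CH2:7])c1ccc(F)cc1`, with C9-C3 as its central single bond. S6 leaves with O8 and its second oxygen as the sulfur dioxide `O=S=O`.

What does the step carry at its reacting atoms? C9 bears a methyl group, and that group stands next to C5. C3 bears a para-fluorophenyl group, and that group stands next to C7. The two groups therefore sit on neighbouring ring carbons, one on each end of the ring double bond. C5 and C7 carry two hydrogens each and no other substituent.

And the sulfur? S6 holds a second oxygen by a double bond, outside the ring and without a label, and that oxygen stays on S6 throughout. S6 is drawn as a stereocentre in the sultine. The sulfur dioxide that comes off has no such centre.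

Counted from the minimum at the reactant end of the path, the energies are electronic, at B3LYP-D3(BJ)/def2-SVP in the gas phase; how far a bond has come is measured by the share made of its change in Wiberg bond order from end to end of the path. This step's numbers are for its exo transition state, which lies above the endo one. 19.4 kcal/mol is the barrier, +6.7 kcal/mol the reaction energy. At the saddle point C5-S6 measures 2.32 Å (bond order 0.41) and C7-O8 measures 1.96 Å (bond order 0.41).

The 276 steps of its class, computed alike, have a median of 55% for how far the two breaking bonds have come at the saddle point, and eight of ten lie between 53% and 57%; here it is 55% on the mean: this step lies inside that span. Of these steps the half with a reaction energy of +7.3 kcal/mol or under has its saddle points at a median of 54%, the other half at 56%: in this class the bonds have come less far at the saddle points of the less uphill steps; this step is of the less uphill half. Its class beside two others computed alike, in the order of their median reaction energies; each gives that median and the median of how far the bonds have come at the saddle points: a 1,3-dipolar cycloaddition of an azomethine imine to an alkyne, 58 steps: -58.4 kcal/mol, 24%; a [2+2] cycloaddition of two ketenes to a cyclobutane-1,3-dione, 37 steps: -27.5 kcal/mol, 39%; this step's class, 276 steps: +7.3 kcal/mol, 55%. Eight of ten or more of the steps of this step's class keep within 2 points of its median; allow for as much on a next step of the class; less far the less uphill that next step is.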